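The ring of atoms in which the bonds change has five members at the saddle point, and the reaction as drawn carries their labels: `CC(=O)[C:2]#[N+:3][O-:1].c1coc([CH:6]=[CH2:8])c1>>CC(=O)[C:2]1=[N:3][O:1][CH2:8][C@@H:6]1c1ccco1`.

As drawn, from left to right, this step is a 1,3-dipolar cycloaddition of a nitrile oxide to an alkene.

What is the first molecule? The nitrile oxide is `CC(=O)[C:2]#[N+:3][O-:1]`. Its three reacting atoms form a chain: C2 carries a triple bond to N3, and N3 carries a single bond to O1. N3 bears a formal positive charge and O1 a formal negative charge. C2 has one further neighbour, the carbonyl carbon of an acetyl group, and carries no hydrogen.

What is the second molecule? The alkene is `[CH2:8]=[CH:6]c1ccco1`. Its double bond joins C6 and C8. C8 is a terminal methylene carbon with two hydrogens. C6 carries one hydrogen and the furan ring, attached through the ring carbon next to the furan oxygen.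

Which end meets which? C6 meets C2, and the new bond C2-C6 forms. C8 meets O1, and the new bond O1-C8 forms. Two bonds form in this step, each joining one end of the chain to one carbon of the alkene.

What becomes of the bonds already there? C2-N3 drops to a double bond. C6-C8 drops to a single bond. N3 and O1 stay bonded to each other, and their formal charges are gone.

What is new in the product? The product `CC(=O)[C:2]1=[N:3][O:1][CH2:8][C@@H:6]1c1ccco1` holds a new ring of five atoms, with a carbon-nitrogen double bond and a nitrogen-oxygen single bond inside it. C2 keeps the acetyl group, C8 is a methylene carbon bonded to O1, and C6 is now a stereocentre bearing one hydrogen and the furan ring.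

Both barriers count from the separated molecules, at B3LYP-D3(BJ)/def2-SVP, with geometries and harmonic frequencies of that level, as ideal gases at 298.15 K and 1 atm each; in this class two molecules meet at the saddle point. Added here are the changes in zero-point energy and thermal enthalpy and the entropy term, which is minus the temperature times the change in entropy.

This reaction's barrier: 10.3 kcal/mol in electronic energy, 24.2 kcal/mol in free energy; the correction is +13.9 kcal/mol. The entropy term alone comes to +13.6 kcal/mol: at the saddle point two molecules move as one unit, and free motion has turned into vibration.

Over 1,460 counted reactions of the class: a median of +13.2 kcal/mol, +11.6 kcal/mol to +14.5 kcal/mol for four in five; here it lies inside that range. A margin of 1.6 kcal/mol around the electronic barrier plus 13.2 kcal/mol took in at least four in five of these reactions: keep it for a further reaction. Here: 23.5 kcal/mol by the sum, 24.2 kcal/mol by the calculation: 0.7 kcal/mol apart, inside the margin.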